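In `N#CC[CH2:1][C:9](=O)[CH:3]=[N+:5]=[N-:8]>>N#CC[CH2:1][CH:3]=[C:9]=O.[N:5]#[N:8]`, the bond C1-C3 has to be made, and the bonds C1-C9 and C3-N5 have to be broken. As drawn, from left to right, this step is a Wolff rearrangement. The reactant `N#CC[CH2:1][C:9](=O)[CH:3]=[N+:5]=[N-:8]` is a diazo ketone. Its carbonyl carbon C9 bears the oxygen and two carbon neighbours: C1, a methylene carbon that carries a cyanomethyl group, and C3, a carbon with one hydrogen that also holds the diazo group through N5. N5 has the formal positive charge, and the terminal N8 has the formal negative charge. The product `N#CC[CH2:1][CH:3]=[C:9]=O` is a ketene: C9-C3 rises to a double bond, C9 bears C3 and the oxygen, and C3 bears C1 and its hydrogen. N5 and N8 leave as dinitrogen `N#N`, joined by a triple bond. Electronic energies in the gas phase, barriers from the reactant at its lowest located minimum; both levels on geometries from B3LYP-D3(BJ)/def2-SVP. The barrier of this step: 45.3 kcal/mol at B3LYP/def2-SVP; 44.8 kcal/mol at B3LYP-D3(BJ)/def2-SVP; the move, -0.5 kcal/mol. That move has a median of 0.0 kcal/mol in its class (107 steps computed alike) and runs from -0.8 kcal/mol to +0.7 kcal/mol in eight of ten: this step lies inside that span. A small median move, 0.0 kcal/mol: the allowance is what to mind; the barrier at B3LYP-D3(BJ)/def2-SVP of a next step computed alike is estimated by its barrier at B3LYP/def2-SVP with the class's median added, give or take 0.8 kcal/mol: eight of ten or more of the counted steps lay inside. With nothing added this step's barrier at B3LYP/def2-SVP lies 0.5 kcal/mol from the one at B3LYP-D3(BJ)/def2-SVP; the class's median brings it to 45.3 kcal/mol, which is 0.5 kcal/mol off: within the allowance. This step is one of the 107 steps counted. This step's barrier is better taken from ωB97M-V/def2-TZVP, which on the same geometries gives 34.6 kcal/mol.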